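`COC(=O)[C:4](C#N)=[N+:5]=[N-:7].CC(=O)[C:3](C)=[CH2:2]`

The carbon end of the diazo unit, C4, carries an ester group and a cyano group, and N5 and N7 run on from it. The alkene has a methylene end, C2, and an inner carbon, C3, which bears a methyl group and an acetyl group. The reaction as drawn is `COC(=O)[C:4](C#N)=[N+:5]=[N-:7].CC(=O)[C:3](C)=[CH2:2]>>COC(=O)[C@:4]1(C#N)[N:5]=[N:7][C@@:3](C)(C(C)=O)[CH2:2]1`.

As drawn, from left to right, this step is a 1,3-dipolar cycloaddition of a diazo compound to an alkene.

Two bonds form, C4-C2 and N7-C3, and a five-membered ring closes. C2-C3 drops to a single bond, and C4-N5 drops to a single bond.

From the structures one would expect a poor electronic match between the partners. The forecaster reasoned that the ester and cyano groups pull density off C4. It reasoned that the acetyl group leaves the alkene electron-poor. The methyl group on C3 should give only weak donation. N7 would also have to bond to a carbon that becomes fully substituted. The forecaster judged that these effects would raise the barrier.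

The reaction energy should be set by trading two pi bonds for two new single bonds, with the nitrogen-nitrogen double bond retained. The forecaster expected a clearly downhill step. It reasoned that two quaternary centres and the lost stabilisation of the diazo carbon would moderate the energy released.

The setting, unless another is named: electronic energy, ωB97M-V/def2-TZVP//B3LYP-D3(BJ)/def2-SVP, the gas phase, with a barrier measured from the separated molecules.

The saddle point of this step has a barrier that comes to 18.9 kcal/mol in electronic energy above the separated molecules at ωB97M-V/def2-TZVP//B3LYP-D3(BJ)/def2-SVP in the gas phase. Concerning the climb, the blind forecast of 20.0 kcal/mol for the barrier in electronic energy above the separated molecules at ωB97M-V/def2-TZVP//B3LYP-D3(BJ)/def2-SVP in the gas phase was 1.1 kcal/mol too high, which counts as a hit.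

The choice of level comes next. One set of structures, the saddle point and the minima on both sides as optimised at B3LYP-D3(BJ)/def2-SVP, gives a barrier in electronic energy above the separated molecules in the gas phase of 13.6 kcal/mol at B3LYP-D3(BJ)/def2-SVP, 12.3 kcal/mol at B3LYP-D3(BJ)/6-31G(d), 17.5 kcal/mol at B3LYP-D3(BJ)/def2-TZVP, 18.1 kcal/mol at M06-2X/6-311+G(d,p) and 18.9 kcal/mol at ωB97M-V/def2-TZVP.

A first departure from the geometry's own level changes the basis set alone: in electronic energy in the gas phase, the change from B3LYP-D3(BJ)/def2-SVP to B3LYP-D3(BJ)/6-31G(d)//B3LYP-D3(BJ)/def2-SVP lowers the barrier, counted from the separated molecules, by 1.3 kcal/mol. With the functional kept again, in electronic energy in the gas phase, the change from B3LYP-D3(BJ)/def2-SVP to B3LYP-D3(BJ)/def2-TZVP//B3LYP-D3(BJ)/def2-SVP raises the barrier, counted from the separated molecules, by 3.9 kcal/mol. With functional and basis set both changed, in electronic energy in the gas phase, the change from B3LYP-D3(BJ)/def2-SVP to M06-2X/6-311+G(d,p)//B3LYP-D3(BJ)/def2-SVP raises the barrier, counted from the separated molecules, by 4.5 kcal/mol.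

The last variation is the medium. The barrier, counted from the separated molecules, rises by 1.4 kcal/mol on the way from the gas phase into a conductor-like polarizable continuum model of acetonitrile, at B3LYP-D3(BJ)/def2-SVP, in electronic energy. The barrier, counted from the separated molecules, moves by 0.4 kcal/mol on the way from the gas phase into the SMD (solvation model based on density) continuum model of acetonitrile, at B3LYP-D3(BJ)/def2-SVP, in electronic energy: the two values count as about the same. The other medium appears under both models. The barrier, counted from the separated molecules, moves by 0.8 kcal/mol on the way from the gas phase into a conductor-like polarizable continuum model of toluene, at B3LYP-D3(BJ)/def2-SVP, in electronic energy: the two values count as about the same. The barrier, counted from the separated molecules, moves by 0.6 kcal/mol on the way from the gas phase into the SMD (solvation model based on density) continuum model of toluene, at B3LYP-D3(BJ)/def2-SVP, in electronic energy: the two values count as about the same.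

The path ends with a reaction energy of -21.2 kcal/mol in electronic energy between the minima at the two ends of the path at ωB97M-V/def2-TZVP//B3LYP-D3(BJ)/def2-SVP in the gas phase. The same path shows a reaction energy of -13.3 kcal/mol in electronic energy between the minima at the two ends of the path at B3LYP-D3(BJ)/def2-SVP in the gas phase. The step carries a reaction energy of -28.4 kcal/mol in electronic energy between the separate, relaxed molecules of the two sides at ωB97M-V/def2-TZVP//B3LYP-D3(BJ)/def2-SVP in the gas phase. The blind forecast of -24.0 kcal/mol for the reaction energy in electronic energy between the separate, relaxed molecules of the two sides at ωB97M-V/def2-TZVP//B3LYP-D3(BJ)/def2-SVP in the gas phase was 4.4 kcal/mol too high.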